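What could the forecaster see? The structures, the bonds that change, the level and the medium. What could it not see? Any number of the calculation. I begin where it began, with the reaction as drawn: `C[SiH:4](C)[CH2:8][C:1](C(=O)C(F)(F)F)=[O:2]>>C[SiH:4](C)[O:2][C:1](C(=O)C(F)(F)F)=[CH2:8]`.

The step drawn here, read from left to right, is a 1,3-shift of a silyl group from carbon to oxygen.

I read the left side. Si4 carries two methyl groups and a hydrogen, and it is bonded to the methylene carbon C8. C8 is bonded to C1. C1 carries O2 as its carbonyl oxygen, and it also carries a trifluoroacetyl group. On the right side Si4 sits on O2, and C8 is the methylene end of a new double bond to C1. I fix the changes. Si4-O2 forms and Si4-C8 breaks. C1-O2 drops to a single bond, and C8-C1 rises to a double bond.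

Now the forecaster's reasoning, in my own short version. The forecaster pictured a cyclic arrangement of Si4, C8, C1 and O2 around a five-coordinate-like silicon. It reasoned that trading a silicon-carbon bond for a stronger silicon-oxygen bond would make the step clearly exergonic. It argued that the trifluoroacetyl group should make C8 more willing to release silicon. The forecaster judged a shift through such an arrangement to be demanding but feasible. It reasoned that the electron-poor diketone would assist, and it guessed a figure for the barrier from that. The forecaster expected Si4-C8 to be stretched well beyond its normal length at the transition state. It expected Si4-O2 to be already fairly short there, since silicon should readily expand its coordination. The forecaster concluded that a strongly exergonic step should have a central transition state.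

That is the whole forecast. I turn to the calculation and take one item at a time.

I start with the bond that breaks. The optimised structures have Si4-C8 at 1.93 Å at the reactant end of the path and Si4-C8 at 2.31 Å at the transition state. The forecast of 2.25 Å for Si4-C8 came out 0.06 Å too short, which counts as a hit.

Next comes the bond that forms. The path ends with Si4-O2 at 1.70 Å at the product end of the path. The saddle point has Si4-O2 at 2.04 Å at the transition state. The forecast of 1.95 Å for Si4-O2 came out 0.09 Å too short, which counts as a hit.

Lengths are done. For the bonding I need one convention. The charges are IAO charges and the bond orders are of Wiberg's kind, in the IAO basis, at B3LYP-D3(BJ)/def2-SVP.

I stay at the saddle point and go through the silicon bonds. There I find Si4-O2 with a bond order of 0.37 at the transition state and Si4-C8 with a bond order of 0.35. The two bonds of the carbon skeleton and its oxygen come next, with C8-C1 with a bond order of 1.39 and C1-O2 with a bond order of 1.39.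

Then the charges, each atom beside itself. At silicon I put a charge of 0.97 e on Si4 at the reactant end of the path beside a charge of 1.06 e on Si4 at the transition state. At the oxygen I put a charge of -0.38 e on O2 at the reactant end of the path beside a charge of -0.49 e on O2 at the transition state. At the methylene carbon I put a charge of -0.57 e on C8 at the reactant end of the path beside a charge of -0.49 e on C8 at the transition state.

How far have the bonds come? Si4-O2 has made 49% of its change in bond order, and Si4-C8 has made 57% of its change in bond order. The two forming and breaking bonds have made 53% of their change in bond order on average. The calculation adds a synchronicity of 0.92 at the transition state. The blind forecast that the transition state would be central holds: the transition state is central.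

What does the path look like as a whole? The path runs in one stage.

I leave the energies for the end. I need their convention now. The level is ωB97M-V/def2-TZVP//B3LYP-D3(BJ)/def2-SVP in the gas phase and the energies are given in free energy (low modes after Grimme, 1 atm), unless something else is named; a barrier is counted from the reactant at its lowest located minimum.

I take the overall balance of the step. The calculation gives a reaction energy in free energy (low modes after Grimme, 1 atm) between the separate, relaxed molecules of the two sides at ωB97M-V/def2-TZVP//B3LYP-D3(BJ)/def2-SVP in the gas phase that comes to -14.0 kcal/mol.

One figure remains, the climb itself. For it I have a 33.2 kcal/mol barrier in free energy (low modes after Grimme, 1 atm) above the reactant at its lowest located minimum at ωB97M-V/def2-TZVP//B3LYP-D3(BJ)/def2-SVP in the gas phase. The blind forecast of 27.0 kcal/mol for the barrier in free energy (low modes after Grimme, 1 atm) above the reactant at its lowest located minimum at ωB97M-V/def2-TZVP//B3LYP-D3(BJ)/def2-SVP in the gas phase came out 6.2 kcal/mol too low.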